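`O=C1CC[N+:4](=[CH2:7])[N-:5]1.CC[C:1]#[C:8]C>>CC[C:1]1=[C:8](C)[CH2:7][N:4]2CCC(=O)[N:5]21`

`O=C1CC[N+:4](=[CH2:7])[N-:5]1.C[C:8]#[C:1]CO>>C[C:8]1=[C:1](CO)[N:5]2C(=O)CC[N:4]2[CH2:7]1`

The two reactions shown share their class: either one, taken from left to right as drawn, is a 1,3-dipolar cycloaddition of an azomethine imine to an alkyne.

Both reactions share one left-hand partner: a five-membered ring with a carbonyl group, in which N4 carries a positive formal charge and a double bond to the methylene end C7, while N5, bonded to the carbonyl carbon, carries a negative formal charge. The other left-hand molecule in both is an alkyne with a methyl group on C8. The right-hand side of each reaction is one molecule. Two bonds are new there, C7-C8 and N5-C1. C7-N4 drops to a single bond, the triple bond C8-C1 stands as a double bond, and the formal charges on N4 and N5 are gone. Each product holds two five-membered rings that share the nitrogen-nitrogen bond. The one changed group is the substituent on C1: an ethyl group in the ethyl member, a hydroxymethyl group in the hydroxymethyl member. On both sides of each reaction this group sits on C1, an atom whose bonds change, and N5 is bonded to that same atom on the right-hand side. The oxygen of the hydroxymethyl group and the terminal carbon of the ethyl group each stand on the carbon bonded to C1.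

Lower means more negative or less positive, and a lower member is named only where the two differ by more than 1.0 kcal/mol; for both members the reaction energy is taken between the separate, relaxed molecules of the two sides, right-hand side less left-hand side; only the level changes; the reaction energies stay electronic and in the gas phase; the four numbers rest on the structures optimised at B3LYP-D3(BJ)/def2-SVP. The ethyl member has a reaction energy of -54.9 kcal/mol at M06-2X/def2-TZVP, the hydroxymethyl member one of -59.8 kcal/mol; the two differ by 4.9 kcal/mol, with the hydroxymethyl member the lower. For the reaction energy at ωB97M-V/def2-TZVP the calculation returns -58.9 kcal/mol for the ethyl member and -63.8 kcal/mol for the hydroxymethyl member; the hydroxymethyl member's reaction energy is the lower of the two, by 4.9 kcal/mol. The difference, the hydroxymethyl member's reaction energy less the ethyl member's, is what a formal exchange would cost or give: the hydroxymethyl member's reaction forwards together with the ethyl member's backwards. Putting ωB97M-V/def2-TZVP in place of M06-2X/def2-TZVP shifts the ethyl member's reaction energy by -4.0 kcal/mol and the hydroxymethyl member's by -4.0 kcal/mol: the difference stays at -4.9 kcal/mol, the same to the tenth. Within the class (263 counted pairs from 257 reactions), by size, reaction energies shift by 3.2 kcal/mol in the median and differences change by 0.3 kcal/mol; eight in ten differences change by no more than 0.6 kcal/mol; a lower member is named at M06-2X/def2-TZVP in 212 pairs; at ωB97M-V/def2-TZVP that member stays lower in 202, gives way in none, and the call is too close in 10; the pairs counted for the class include this pair. If a further pair from the class is to be judged, take the difference at ωB97M-V/def2-TZVP to be its value at M06-2X/def2-TZVP: within 0.6 kcal/mol of that value eight times out of ten; in 202 of the 212 ranked pairs the lower member stays the same; one reaction energy alone shifts by 3.2 kcal/mol in the median, at least double the 0.3 kcal/mol of a difference; the 0.6 kcal/mol reflects how the differences scatter, not how accurate either level is. In this pair the difference is the same to the tenth at both settings, within the rule's 0.6 kcal/mol; the hydroxymethyl member stays the lower member, at M06-2X/def2-TZVP and at ωB97M-V/def2-TZVP.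

How often such an estimate holds was counted on some computed cases of the class; for further cases it may hold less often.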